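The two reactions share the dipole `CC(C)/[CH:6]=[S+:3]/[O-:9]`, in which an isopropyl group sits on C6 and O9 hangs on S3. The first alkene is `CC/[CH:4]=[CH:1]/C`, with a methyl group on C1 and an ethyl group on C4. The second is `C/[CH:1]=[CH:4]/c1ccoc1`, with the same methyl group on C1 and a 3-furyl group on C4. Everything else stays the same: the one change is the group on C4. The reaction of the ethyl member is drawn as `CC(C)/[CH:6]=[S+:3]/[O-:9].CC/[CH:4]=[CH:1]/C>>CC[C@H:4]1[C@@H:6](C(C)C)[S:3][O:9][C@@H:1]1C`. C6-C4 forms and O9-C1 forms, so a ring of five atoms closes, made up of C4, C6, S3, O9 and C1. C4-C1 drops to a single bond, and C6-S3 drops to a single bond as well. The varied group thus stands directly on an atom that gains a bond, and that atom is also bonded to C1, the carbon that takes up O9.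

From the structures one would expect the 3-furyl group to conjugate with the alkene and narrow the frontier gap in either direction. The forecaster reasoned that the ring could delocalize partial charge at C4 or its neighbour. An ethyl group was thought to be a weak donor with no conjugation. The forecaster reasoned that the flat ring could orient itself away from the isopropyl group. The forecaster expected the 3-furyl member to have the lower barrier, and it guessed a size for the gap.

Energies are given in electronic energy at ωB97M-V/def2-TZVP//B3LYP-D3(BJ)/def2-SVP in the gas phase, unless something else is named, and a barrier is counted from the separated molecules. The blind forecast that the 3-furyl member would have the lower barrier holds: the barrier in electronic energy above the separated molecules at ωB97M-V/def2-TZVP//B3LYP-D3(BJ)/def2-SVP in the gas phase for the 3-furyl member, 16.8 kcal/mol, is lower than that for the ethyl member, 19.3 kcal/mol. As for the margin, the blind forecast of 3.0 kcal/mol for the gap by which the 3-furyl member would lie below the other, both barriers taken in electronic energy above the separated molecules at ωB97M-V/def2-TZVP//B3LYP-D3(BJ)/def2-SVP in the gas phase, came out 0.5 kcal/mol too large, which counts as a hit. From one member to the other, the barrier in electronic energy above the separated molecules at ωB97M-V/def2-TZVP//B3LYP-D3(BJ)/def2-SVP in the gas phase of the 3-furyl member lies 2.5 kcal/mol below that of the ethyl member.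

The transition states come next. The bond orders are of Wiberg's kind, in the IAO basis, at B3LYP-D3(BJ)/def2-SVP. The transition state is early in both members. The varied group sits on C4, and the new bond at that atom is C6-C4. The question for this bond is how far it has come in each member, and the same question then goes to the bond at the far end of the alkene. The two members are about the same in the mean share of their change in bond order that the two forming bonds have made and the share of its change in bond order that C6-C4 has made, all at the transition state. The second new bond, O9-C1, closes the ring at the carbon bearing the methyl group. Here the share of its change in bond order that O9-C1 has made at the transition state of the ethyl member, 30%, is smaller than that at the transition state of the 3-furyl member, 38%. At the transition state of the 3-furyl member, O9-C1 and C6-C4 are about equally far along. On how evenly the two new bonds change, the synchronicity at the transition state of the ethyl member, 0.86, is smaller than that at the transition state of the 3-furyl member, 0.98.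

The step ends at the ring `CC[C@H]1[C@@H](C(C)C)SO[C@@H]1C` for the ethyl member and at `CC(C)[C@@H]1SO[C@@H](C)[C@@H]1c1ccoc1` for the 3-furyl member. For these two products, the reaction energy in electronic energy between the separate, relaxed molecules of the two sides at ωB97M-V/def2-TZVP//B3LYP-D3(BJ)/def2-SVP in the gas phase for the ethyl member, -35.0 kcal/mol, and that for the 3-furyl member, -35.0 kcal/mol, are about the same. Finally, the barrier in electronic energy above the separated molecules at B3LYP-D3(BJ)/def2-SVP in the gas phase for the ethyl member, 8.1 kcal/mol, is higher than that for the 3-furyl member, 5.6 kcal/mol.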